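No bond has to be broken in `C[N-:7][N+:9]#[C:2]c1ccc([N+](=O)[O-])cc1.Br[C:8]#[CH:4]>>C[n:7]1[n:9][c:2](-c2ccc([N+](=O)[O-])cc2)[cH:4][c:8]1Br`; two new ones have to be made, C2-C4 and N7-C8. The step drawn here, read from left to right, is a 1,3-dipolar cycloaddition of a nitrile imine to an alkyne. The nitrile imine `C[N-:7][N+:9]#[C:2]c1ccc([N+](=O)[O-])cc1` has a reacting chain of three heavy atoms: C2, N9 and N7. N7 carries a methyl group and the formal negative charge. N9 carries the formal positive charge and is joined to C2 by a triple bond. C2 bears a benzene ring, and a nitro group stands on that ring in the para position, opposite C2. The partner `[CH:4]#[C:8]Br` is a two-carbon alkyne: C8 bears a bromine atom, C4 bears a hydrogen atom, and a triple bond links the two carbons. The ends of the chain are C2 and N7, and the ends of the alkyne are C4 and C8. C2 meets C4, the carbon with the hydrogen, and N7 meets C8, the carbon with the bromine. The triple bond C2-N9 drops to a double bond as drawn. The triple bond C4-C8 drops to a double bond as drawn. At the saddle point the reacting atoms C2, C4, C8, N7 and N9 form a ring of five atoms. In the product `C[n:7]1[n:9][c:2](-c2ccc([N+](=O)[O-])cc2)[cH:4][c:8]1Br`, a pyrazole, the new ring of five atoms holds N7 with its methyl group, C8 with its bromine, C4 with its hydrogen, C2 with its nitrophenyl group and N9 with no substituent, and neither formal charge of the chain remains on N7 or N9. Counted from the separated molecules: electronic energies, gas phase, geometries from B3LYP-D3(BJ)/def2-SVP throughout. Between B3LYP/def2-SVP and B3LYP-D3(BJ)/def2-SVP this step's barrier moves by -6.8 kcal/mol: from 10.7 kcal/mol to 3.9 kcal/mol. Its class, 108 steps computed alike, has a median of -5.9 kcal/mol for that change, with eight of ten from -7.6 kcal/mol to -4.8 kcal/mol: this step lies inside that span. The barrier at B3LYP/def2-SVP with the class's median added came within 1.7 kcal/mol of the barrier at B3LYP-D3(BJ)/def2-SVP in eight of ten or more of these steps: allow for as much on a next step of the class. For this step the sum is 4.8 kcal/mol and the barrier at B3LYP-D3(BJ)/def2-SVP 3.9 kcal/mol: 0.9 kcal/mol apart, within the allowance; taken as it is, the barrier at B3LYP/def2-SVP misses that at B3LYP-D3(BJ)/def2-SVP by 6.8 kcal/mol; this step is itself among the 108 steps counted.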